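The forecaster could see the structures, the bonds that change, the level and the medium. It could see no number of the calculation. I start where it started, with the drawing: `O=c1o[cH:2][cH:3][cH:6][cH:8]1.CC(C)(C)[C:1]#[CH:5]>>CC(C)(C)[C:1]1=[CH:5][C@@H:2]2OC(=O)[C@H:8]1[CH:6]=[CH:3]2`.

The step drawn here, read from left to right, is a Diels-Alder reaction of a 2-pyrone with an alkyne.

Partner A is `O=c1[cH:8][cH:6][cH:3][cH:2]o1`, which bears C2, C3, C6 and C8, and partner B is `[CH:5]#[C:1]C(C)(C)C`, which bears C1 and C5. I read the drawing atom by atom. Partner A is a six-membered ring of five carbons and one oxygen. C2 sits next to the ring oxygen. C8 sits next to the carbonyl carbon. Partner B has a tert-butyl group on C1, and C5 is the terminal carbon with its hydrogen. Two bonds form, C8-C1 and C2-C5. In the product, C1-C5 is drawn as a double bond, and so is C6-C3. The ring oxygen and the carbonyl carbon now make a bridge between C2 and C8. That is all the drawing gives me.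

Now the forecaster's path, barrier to begin with. The forecaster reasoned that partner A would give up part of its stabilisation. It reasoned that the alkyne would give up one of its pi bonds. The forecaster argued that a triple bond would be a poorer partner than an alkene. It expected the tert-butyl group to leave the alkyne electronically unactivated. From these costs the forecaster inferred one figure for the barrier above the complex.

Next, the two distances. The forecaster reasoned that the tert-butyl group on C1 would push against the carbonyl-bearing end at C8. It expected the C8-C1 distance to stay the longer one. It thought that the unhindered terminal carbon C5 would come closer to C2. The forecaster argued that the ring oxygen would raise the electron density at C2, and that this would favour the C2-C5 bond as well, but the premise is mistaken: that oxygen enriches C3 and C8 and leaves C2 electron-poor.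

Then the look of the saddle point. The forecaster judged that both distances would lie above a single bond and within bonding range. It expected partner A to pucker only partly. It concluded that the transition state would sit in the middle of the path.

I turn to the calculation. Along the path the bonds change in one stage. I take the forming bonds one at a time. The saddle point has C8-C1 measuring 2.44 Å at the transition state. The forecast of 2.35 Å for C8-C1 is 0.09 Å shorter than the calculated value and counts as a hit. The optimised structure also has C2-C5 measuring 2.10 Å. The forecast of 2.15 Å for C2-C5 is 0.05 Å longer than the calculated value and counts as a hit. The path closes with C8-C1 measuring 1.54 Å at the product end of the path and C2-C5 measuring 1.52 Å.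

Now the motion across the saddle point. It carries a single imaginary frequency of 488i cm-1. I split that motion between the two bonds. Of the stretching of the two forming bonds in the imaginary mode, C8-C1 makes up 35%, and of the stretching of the two forming bonds in the imaginary mode, C2-C5 makes up 65%.

Next, the electrons. The charges are IAO charges and the bond orders are of Wiberg's kind, in the IAO basis, at B3LYP-D3(BJ)/def2-SVP. The forming bonds show C8-C1 with a bond order of 0.26 at the transition state and C2-C5 with a bond order of 0.40. Around the ring I find C6-C3 with a bond order of 1.45, C8-C6 with a bond order of 1.43 and C3-C2 with a bond order of 1.35. Between the alkyne carbons stands C1-C5 with a bond order of 2.45. I convert the forming bonds into progress. C8-C1 has covered 27% of the way to its product bond order, and C2-C5 has covered 40% of the way to its product bond order. The two forming bonds have made 33% of their change in bond order on average. The blind forecast that the transition state would be central does not hold: this is an early transition state.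

Energies remain. The level is M06-2X/def2-TZVP//B3LYP-D3(BJ)/def2-SVP in the gas phase and the energies are given in enthalpy, unless something else is named; a barrier is counted from the complex of the two partners. I begin with the frontier orbitals. Here I have the HOMO of partner A at -6.7 eV at B3LYP-D3(BJ)/def2-SVP and the LUMO of partner A at -1.9 eV at B3LYP-D3(BJ)/def2-SVP. Beside them stand the HOMO of partner B at -7.3 eV at B3LYP-D3(BJ)/def2-SVP and the LUMO of partner B at 1.3 eV at B3LYP-D3(BJ)/def2-SVP. The gap from the HOMO of partner B to the LUMO of partner A at B3LYP-D3(BJ)/def2-SVP, 5.4 eV, is smaller than the gap from the HOMO of partner A to the LUMO of partner B at B3LYP-D3(BJ)/def2-SVP, 8.1 eV.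

Now I split the climb. Reshaping costs 19.7 kcal/mol of electronic energy to distort partner A into its transition-state shape at B3LYP-D3(BJ)/def2-SVP in the gas phase. The alkyne side takes 15.8 kcal/mol of electronic energy to distort partner B into its transition-state shape at B3LYP-D3(BJ)/def2-SVP in the gas phase. Against these stands an electronic interaction energy of -16.3 kcal/mol between the two distorted partners at the transition state at B3LYP-D3(BJ)/def2-SVP in the gas phase. The 19.7 kcal/mol of electronic energy to distort partner A, the 15.8 kcal/mol of electronic energy to distort partner B and the electronic interaction energy of -16.3 kcal/mol between them add up to the barrier of 19.2 kcal/mol in electronic energy above the separated molecules at B3LYP-D3(BJ)/def2-SVP in the gas phase.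

The step as a whole comes with a -28.1 kcal/mol reaction energy in enthalpy between the minima at the two ends of the path at M06-2X/def2-TZVP//B3LYP-D3(BJ)/def2-SVP in the gas phase. One figure is still open. The height I came for is a barrier in enthalpy above the complex of the two partners at M06-2X/def2-TZVP//B3LYP-D3(BJ)/def2-SVP in the gas phase that comes to 27.8 kcal/mol. The blind forecast of 25.0 kcal/mol for the barrier in enthalpy above the complex of the two partners at M06-2X/def2-TZVP//B3LYP-D3(BJ)/def2-SVP in the gas phase lies 2.8 kcal/mol under the calculated value.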